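The forecaster had two drawn molecules, the drawn product, the bonds that change and the method to be used. It had no geometry, no energy and no orbital picture. On the drawing, partner A is `C=C/C=C/[c:8]1[cH:5][cH:2][cH:1]o1`, which bears C1, C2, C5 and C8, and partner B is `C[N:6]=[O:3]`, which bears O3 and N6. The ring of partner A has five atoms, four carbons and one oxygen, and C8 carries the open four-carbon chain, while C1 at the other side of the ring oxygen carries only a hydrogen. In the product `C=C/C=C/[C@@:8]12[CH:5]=[CH:2][C@@H:1]([O:3][N:6]1C)O2` the nitrogen is attached to C8 and the oxygen to C1, so C8-N6 forms and C1-O3 forms. The ring oxygen ends up as a bridge across the new ring. The reacting atoms C8, C5, C2, C1, O3 and N6 form a ring of six atoms at the transition state, and its shape is exo.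

From the structures alone, the forecaster reasoned that the nitroso group would be a very reactive partner with a low empty orbital. It thought that the conjugated chain on C8 should push up the filled orbital of the ring and help the reaction along. Against this, the forecaster argued that the special stability of the five-membered ring would have to be given up in part. Weighing the two, it expected the first effect to keep the climb small. On the bonds, the forecaster mistook the oxygen end of the nitroso group for the more electrophilic end, which is in fact the nitrogen, and it expected the bond from the oxygen end to the unsubstituted carbon to be the tighter one at the saddle point. The bond from nitrogen to the substituted carbon should, in the forecaster's view, stay longer, since the chain would take up space there and would spread out any positive character at that carbon. The forecaster pictured both new bonds as still away from their final lengths, and it pictured the ring carbons as already bending out of their flat arrangement. On the position of the saddle point the guess was therefore central.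

Now the computed geometry. The optimised saddle point has a single imaginary frequency of 530i cm-1, and the path runs in one stage. At the substituted carbon it shows C8-N6 at 2.02 Å at the transition state. The forecast of 2.32 Å for C8-N6 came out 0.30 Å too long. For reference, the finished adduct has C8-N6 at 1.50 Å at the product end of the path. At the other terminus the same structure has C1-O3 at 1.76 Å at the transition state. As to this second contact, the forecast of 2.02 Å for C1-O3 came out 0.26 Å too long. This bond ends as C1-O3 at 1.44 Å at the product end of the path.

How far along are the two new bonds in terms of electrons? A word on terms: by bond order is meant the Wiberg bond order in the IAO basis, by charge the IAO charge, at B3LYP-D3(BJ)/def2-SVP. On that measure C8-N6 has covered 50% of the way to its product bond order at the transition state, and C1-O3 has covered 60% of the way to its product bond order. Across the pair, the two forming bonds have made 55% of their change in bond order on average. Regarding where the saddle point lies on the path, the blind forecast that the transition state would be central holds: the transition state is central.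

The electrons also move between the molecules: partner A has given up 0.34 e of charge at the transition state. The frontier orbitals give the direction of this, because the gap from the HOMO of partner B to the LUMO of partner A at B3LYP-D3(BJ)/def2-SVP, 4.7 eV, is larger than the gap from the HOMO of partner A to the LUMO of partner B at B3LYP-D3(BJ)/def2-SVP, 3.2 eV.

That leaves the energies, and the convention comes before them: what follows is electronic energy at ωB97M-V/def2-TZVP on geometries from B3LYP-D3(BJ)/def2-SVP in the gas phase wherever nothing else is named, with each barrier counted from the separated molecules. Bending the two molecules into shape has a price, and the 31.8 kcal/mol of electronic energy to distort partner A, the 12.8 kcal/mol of electronic energy to distort partner B and the electronic interaction energy of -23.5 kcal/mol between them add up to the barrier of 21.1 kcal/mol in electronic energy above the separated molecules at B3LYP-D3(BJ)/def2-SVP in the gas phase. The product side is described by a reaction energy in electronic energy between the separate, relaxed molecules of the two sides at ωB97M-V/def2-TZVP//B3LYP-D3(BJ)/def2-SVP in the gas phase that comes to -2.8 kcal/mol. With the refined energies the calculation arrives at a barrier in electronic energy above the separated molecules at ωB97M-V/def2-TZVP//B3LYP-D3(BJ)/def2-SVP in the gas phase that comes to 22.7 kcal/mol. The blind forecast of 13.0 kcal/mol for the barrier in electronic energy above the separated molecules at ωB97M-V/def2-TZVP//B3LYP-D3(BJ)/def2-SVP in the gas phase came out 9.7 kcal/mol too low.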